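`COC(OC)/[CH:3]=[CH:2]/[CH2:1][S@+:5](C)[CH2-:8]`

Start from the drawing. S5 carries a formal plus charge and three carbons: a methyl group, C8 with its formal minus charge, and the methylene C1. C1 is joined to C2, C2 is double-bonded to C3, and C3 bears the dimethyl acetal group.

The reaction as drawn: `COC(OC)/[CH:3]=[CH:2]/[CH2:1][S@+:5](C)[CH2-:8]>>COC(OC)[C@H:3]([CH2:8][S:5]C)[CH:2]=[CH2:1]`.

The step drawn here, read from left to right, is a [2,3]-sigmatropic rearrangement of an allylic sulfonium or ammonium ylide.

Reading across the arrow, C3-C8 forms and C1-S5 breaks. C3-C2 drops to a single bond, while C2-C1 gains double-bond character. The reacting atoms make a ring of five at the transition state.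

The forecaster reasoned that the ylide was a high-energy species. The forecaster reasoned that the organised ring would be easy to reach. The forecaster expected an easy barrier on both counts. The forecaster pictured a charge-separated reactant becoming a neutral thioether with a new carbon-carbon bond. It thought the acetal on C3 and the trade for a terminal alkene would cost only a small penalty. A strongly downhill reaction should come out of that balance.

Now the energies. The level is ωB97M-V/def2-TZVP//B3LYP-D3(BJ)/def2-SVP in the gas phase and the energies are given in electronic energy, unless something else is named; a barrier is counted from the reactant at its lowest located minimum.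

The calculation gives a 3.5 kcal/mol barrier in electronic energy above the reactant at its lowest located minimum at ωB97M-V/def2-TZVP//B3LYP-D3(BJ)/def2-SVP in the gas phase.

The blind forecast of 10.0 kcal/mol for the barrier in electronic energy above the reactant at its lowest located minimum at ωB97M-V/def2-TZVP//B3LYP-D3(BJ)/def2-SVP in the gas phase lies 6.5 kcal/mol over the calculated value.

Next, the same saddle point in other kinds of energy. With zero-point energy included, the step has a 2.8 kcal/mol barrier in electronic energy with zero-point energy above the reactant at its lowest located minimum at ωB97M-V/def2-TZVP//B3LYP-D3(BJ)/def2-SVP in the gas phase. The enthalpy version is a 2.6 kcal/mol barrier in enthalpy above the reactant at its lowest located minimum at ωB97M-V/def2-TZVP//B3LYP-D3(BJ)/def2-SVP in the gas phase.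

The quantity that goes into a rate constant is the activation gap with the thermal motion and entropy of both ends counted in.

The harmonic treatment comes to a 3.1 kcal/mol barrier in free energy (harmonic, 1 atm) above the reactant at its lowest located minimum at ωB97M-V/def2-TZVP//B3LYP-D3(BJ)/def2-SVP in the gas phase. Treating the low modes after Grimme gives a 2.9 kcal/mol barrier in free energy (low modes after Grimme, 1 atm) above the reactant at its lowest located minimum at ωB97M-V/def2-TZVP//B3LYP-D3(BJ)/def2-SVP in the gas phase. Switching the standard state brings us to a 3.1 kcal/mol barrier in free energy (harmonic, 1 M) above the reactant at its lowest located minimum at ωB97M-V/def2-TZVP//B3LYP-D3(BJ)/def2-SVP in the gas phase. The Grimme treatment at that standard state stands at a 2.9 kcal/mol barrier in free energy (low modes after Grimme, 1 M) above the reactant at its lowest located minimum at ωB97M-V/def2-TZVP//B3LYP-D3(BJ)/def2-SVP in the gas phase. On the shift at the geometry level, going from electronic energy to free energy (harmonic, 1 M) at B3LYP-D3(BJ)/def2-SVP in the gas phase moves the barrier, counted from the reactant at its lowest located minimum, by 0.4 kcal/mol, which counts as about the same.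

Now where the step leads. The path has a reaction energy of -51.4 kcal/mol in electronic energy between the minima at the two ends of the path at ωB97M-V/def2-TZVP//B3LYP-D3(BJ)/def2-SVP in the gas phase. The geometry level gives a reaction energy of -53.4 kcal/mol in electronic energy between the minima at the two ends of the path at B3LYP-D3(BJ)/def2-SVP in the gas phase. The separated species show a reaction energy of -55.8 kcal/mol in electronic energy between the separate, relaxed molecules of the two sides at ωB97M-V/def2-TZVP//B3LYP-D3(BJ)/def2-SVP in the gas phase.

The blind forecast of -40.0 kcal/mol for the reaction energy in electronic energy between the separate, relaxed molecules of the two sides at ωB97M-V/def2-TZVP//B3LYP-D3(BJ)/def2-SVP in the gas phase lies 15.8 kcal/mol over the calculated value.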